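The starting material `CN(C)C(=O)[C:3](=[O:4])[CH2:5][Si:6](C)(C)C` can be read from left to right. A dimethylamide group sits on a ketone carbon, C3, which carries the oxygen O4. On the other side of C3 stands the methylene carbon C5, and C5 bears a trimethylsilyl group through Si6. In the product `[CH2:5]=[C:3]([O:4][Si:6](C)(C)C)C(=O)N(C)C` the same silyl group sits on O4, and C5 is a terminal alkene carbon. The bookkeeping is short. Si6-O4 forms and Si6-C5 breaks. C5-C3 rises to a double bond, and C3-O4 drops to a single bond. The amide carbonyl next door is drawn the same on both sides.

What would one expect from these drawings alone? A forecaster who saw only the structures pictured a silyl shift from carbon to oxygen within one molecule. It reasoned that silicon tolerates an extra partner, so the bond to oxygen should begin to form before the bond to carbon weakens. The forecaster thought that neither of the two silicon bonds could go on for long without the other responding. For that reason it expected a transition state in the middle of the change. It also expected a single pass with no intermediate along the way. On the height of the climb, the forecaster argued that silicon must reach across to an oxygen whose lone pair should be poorly aligned. It reasoned as well that the methylene hydrogens would have to flatten as C5 becomes trigonal. The forecaster judged that a product lower in energy than the reactant would take something off the barrier.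

Now to the computed path, from the reactant end onward. Two conventions come in here: what follows is electronic energy at B3LYP-D3(BJ)/def2-SVP in the gas phase wherever nothing else is named, with each barrier counted from the minimum at the reactant end of the path, and the bond orders are of Wiberg's kind, in the IAO basis. The thing to watch at each stop is silicon and its two partners, the oxygen on one side and the carbon on the other. Partway up the climb, at 26% of the stretch of the path in which the bonds change the electronic energy at B3LYP-D3(BJ)/def2-SVP in the gas phase is 28.4 kcal/mol above the minimum at the reactant end of the path, with Si6-O4 at 2.23 Å (bond order 0.18), Si6-C5 at 2.09 Å (0.64).

Where does the top of the hill lie? In the calculation the transition state comes at 49% of the stretch of the path in which the bonds change. Concerning that position, the blind forecast that the transition state would be central holds: judged by how far the bond changes have come, the transition state is central. The top itself corresponds to a barrier in electronic energy above the minimum at the reactant end of the path at B3LYP-D3(BJ)/def2-SVP in the gas phase that comes to 36.3 kcal/mol. A second treatment on the same geometries yields a barrier in electronic energy above the minimum at the reactant end of the path at ωB97M-V/def2-TZVP//B3LYP-D3(BJ)/def2-SVP in the gas phase that comes to 32.5 kcal/mol. As for the height, the blind forecast of 29.0 kcal/mol for the barrier in electronic energy above the minimum at the reactant end of the path at B3LYP-D3(BJ)/def2-SVP in the gas phase lies 7.3 kcal/mol under the calculated value.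

Next comes the question of how the two silicon bonds share the work. For the new bond, Si6-O4 reaches half of its change at 51% of the stretch of the path in which the bonds change. For the old one, Si6-C5 reaches half of its change at 45% of that stretch. On the sequence: the blind forecast that Si6-O4 would change before Si6-C5 along the path has the numbers leaning against it: they put Si6-C5 ahead, though not by enough on every measure for a firm call. The forecast that the path would run in one stage holds: along the path the bonds change in one stage.

What remains is to look at the far end of the stretch, where the silyl group has its new partner and C5 is left as the alkene terminus. There, at 99% of the stretch of the path in which the bonds change the electronic energy at B3LYP-D3(BJ)/def2-SVP in the gas phase is 14.4 kcal/mol above the minimum at the reactant end of the path, with Si6-O4 at 1.77 Å (bond order 0.67), Si6-C5 at 2.82 Å (0.02).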